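The reactant side holds two molecules: `CC[N+:6](=[CH2:9])[O-:4]`, an N-ethyl nitrone with a methylene end and a negatively charged oxygen on a positively charged nitrogen, and `N#C[C:2](C#N)=[CH2:3]`, an alkene with two cyano groups on one carbon and a methylene end on the other. The product `CC[N:6]1[CH2:9][CH2:3][C:2](C#N)(C#N)[O:4]1` is a saturated ring of five atoms. Two bonds form, C9-C3 and O4-C2. In the calculation, at the reactant end of the path the two partners lie side by side in one complex.

Atom by atom, the IAO charge, at B3LYP-D3(BJ)/def2-SVP, in e at the reactant end of the path, then at the transition state, then at the product end: C9 -0.26, -0.20, -0.15; N6 0.29, 0.25, -0.06; O4 -0.48, -0.37, -0.30; C3 -0.22, -0.24, -0.26; C2 -0.04, -0.09, 0.16.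

O4 is the nitrone oxygen, drawn with the formal negative charge and bonded to N6 alone on the reactant side; the calculation shows that on the way to the transition state O4 has become more positive by 0.11 e: the largest such shift among the labelled atoms. Most of the shift in charge on the labelled atoms comes after the transition state.

The Wiberg bond orders (IAO basis, at B3LYP-D3(BJ)/def2-SVP) of the bonds that change, again at the reactant end of the path, the transition state and the product end: C9-C3 0.04, 0.47, 0.98; O4-C2 0.03, 0.18, 0.91; C9-N6 1.57, 1.32, 1.01; C3-C2 1.75, 1.40, 0.95; N6-O4 1.32, 1.36, 0.96.

C9-C3 joins the two methylene ends, that of the nitrone and that of the alkene. O4-C2 joins the nitrone oxygen to the alkene carbon that carries both cyano groups. By the computed bond orders, of the bonds that form or break, C9-C3, which forms, has come furthest at the transition state, 46% of its change in bond order, and O4-C2, which forms, least, 17%. Over the bonds that form or break (C9-C3 and O4-C2), and not over those that only change their order, the synchronicity at the transition state comes to 0.55; at 1 all of them would have gone through the same share of their change in bond order.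

O4 is the ring oxygen of the product, placed between N6 and the dicyano carbon C2. Added up over the changing bonds that end at one atom, the Wiberg orders at the reactant end of the path, at the transition state and at the product end come to: O4 (O4-C2 and N6-O4): 1.35, 1.54, 1.87, at the transition state neither lowest nor highest by as much as 0.10.

The five reacting atoms C9, N6, O4, C2 and C3 make up the ring at the transition state, and reaching it costs a 4.2 kcal/mol barrier in electronic energy above the separated molecules at ωB97M-V/def2-TZVP//B3LYP-D3(BJ)/def2-SVP in the gas phase.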